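The diene `C/[CH:4]=[CH:7]\[CH:1]=[CH2:6]` and the unsaturated aldehyde `O=C[CH:5]=[CH2:8]` are the starting structures of four rival paths. C6 is the methylene end of the diene and C4 its other end, which carries the methyl group. C5 is the alkene carbon that carries the formyl group, and C8 is the methylene end of that alkene. In every path, C1-C7 rises to a double bond, while C6-C1, C7-C4 and C5-C8 each drop to a single bond. At each transition state the reacting atoms form a ring of six atoms, and the formyl group is s-cis to the reacting C5-C8 double bond.

One difference between the paths is the connection. In the meta paths, C6-C5 and C4-C8 form, and C8 stands between the ring carbons that carry the methyl and formyl groups. In the ortho paths, C6-C8 and C4-C5 form, and those two substituted carbons are neighbours. The other difference is the name endo or exo, which either connection can carry. The four products are `C[C@H]1C=CC[C@@H](C=O)C1` from exo meta, `C[C@H]1C=CCC[C@H]1C=O` from exo ortho, `C[C@H]1C=CCC[C@@H]1C=O` from endo ortho and `C[C@@H]1C=CC[C@@H](C=O)C1` from endo meta.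

How far has each new bond come at each transition state? How high is each barrier, and do the four barriers separate?

Charges are IAO charges and bond orders are Wiberg bond orders in the IAO basis, at B3LYP-D3(BJ)/def2-SVP. Along the exo meta path, the two new bonds stand as follows: C6-C5 has covered 26% of the way to its product bond order at the transition state of the exo meta path, while C4-C8 has covered 44% of the way to its product bond order. For the heights of these structures, energies are given in electronic energy at ωB97M-V/def2-TZVP//B3LYP-D3(BJ)/def2-SVP in the gas phase, unless something else is named, and a barrier is counted from the separated molecules. The exo meta path has a barrier of 22.3 kcal/mol in electronic energy above the separated molecules at ωB97M-V/def2-TZVP//B3LYP-D3(BJ)/def2-SVP in the gas phase on the exo meta path.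

The exo ortho path pairs the atoms the other way, with C6 meeting C8 and C4 meeting C5. Here C6-C8 has covered 50% of the way to its product bond order at the transition state of the exo ortho path, while C4-C5 has covered 20% of the way to its product bond order. This path comes to a barrier of 22.9 kcal/mol in electronic energy above the separated molecules at ωB97M-V/def2-TZVP//B3LYP-D3(BJ)/def2-SVP in the gas phase on the exo ortho path.

The endo ortho path makes the same two connections under the other name: C6-C8 has covered 48% of the way to its product bond order at the transition state of the endo ortho path, while C4-C5 has covered 22% of the way to its product bond order. The calculation assigns it a barrier of 22.3 kcal/mol in electronic energy above the separated molecules at ωB97M-V/def2-TZVP//B3LYP-D3(BJ)/def2-SVP in the gas phase on the endo ortho path.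

The endo meta path returns to the pairing of C6 with C5 and C4 with C8: C6-C5 has covered 24% of the way to its product bond order at the transition state of the endo meta path, while C4-C8 has covered 47% of the way to its product bond order. It shows a barrier of 21.6 kcal/mol in electronic energy above the separated molecules at ωB97M-V/def2-TZVP//B3LYP-D3(BJ)/def2-SVP in the gas phase on the endo meta path.

Do the four barriers separate? They span a range of 1.3 kcal/mol between the lowest and the highest value of the barrier in electronic energy above the separated molecules at ωB97M-V/def2-TZVP//B3LYP-D3(BJ)/def2-SVP in the gas phase in the series. For the two endo paths, the barrier in electronic energy above the separated molecules at ωB97M-V/def2-TZVP//B3LYP-D3(BJ)/def2-SVP in the gas phase of the endo ortho path and that of the endo meta path lie 0.7 kcal/mol apart, which counts as about the same. The endo meta path and the endo ortho path lie too close to name a winner. For the two meta paths, the barrier in electronic energy above the separated molecules at ωB97M-V/def2-TZVP//B3LYP-D3(BJ)/def2-SVP in the gas phase of the exo meta path and that of the endo meta path lie 0.7 kcal/mol apart, which counts as about the same. Between the two ortho paths, the barrier in electronic energy above the separated molecules at ωB97M-V/def2-TZVP//B3LYP-D3(BJ)/def2-SVP in the gas phase on the endo ortho path, 22.3 kcal/mol, and that on the exo ortho path, 22.9 kcal/mol, are about the same. Between the two exo paths, the barrier in electronic energy above the separated molecules at ωB97M-V/def2-TZVP//B3LYP-D3(BJ)/def2-SVP in the gas phase on the exo ortho path, 22.9 kcal/mol, and that on the exo meta path, 22.3 kcal/mol, are about the same. The remaining pair is the endo meta and exo ortho paths: going from the endo meta path to the exo ortho path raises the barrier in electronic energy above the separated molecules at ωB97M-V/def2-TZVP//B3LYP-D3(BJ)/def2-SVP in the gas phase by 1.3 kcal/mol, from 21.6 kcal/mol to 22.9 kcal/mol.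

Which of the two new bonds has come further in each transition state? C4-C8 is further along than C6-C5 at the transition state of the exo meta path, and C6-C8 is further along than C4-C5 at the transition state of the exo ortho path. Likewise, C6-C8 is further along than C4-C5 at the transition state of the endo ortho path, and C4-C8 is further along than C6-C5 at the transition state of the endo meta path. As for the position along the path, the transition state is early in all four paths.

The same four transition states also carry energies from the geometry step itself. The exo meta path shows a barrier of 15.0 kcal/mol in electronic energy above the separated molecules at B3LYP-D3(BJ)/def2-SVP in the gas phase on the exo meta path. The exo ortho path has a barrier of 14.5 kcal/mol in electronic energy above the separated molecules at B3LYP-D3(BJ)/def2-SVP in the gas phase on the exo ortho path. The endo ortho path comes to a barrier of 14.8 kcal/mol in electronic energy above the separated molecules at B3LYP-D3(BJ)/def2-SVP in the gas phase on the endo ortho path. The endo meta path shows a barrier of 14.8 kcal/mol in electronic energy above the separated molecules at B3LYP-D3(BJ)/def2-SVP in the gas phase on the endo meta path.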